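Let us start with what is drawn on the board. The azide `N#CC[N:2]=[N+:9]=[N-:7]` carries a cyanomethyl arm on N2, with N9 in the middle and N7 at the free end. The alkyne `[CH:5]#[C:6]C(=O)N(C)C` has the dimethylamide carbonyl on C6, while C5 bears only a hydrogen. N2-C6 forms and N7-C5 forms, and what comes out is `CN(C)C(=O)c1cnnn1CC#N`, a five-membered ring in which the cyanomethyl arm and the amide group sit on neighbouring ring atoms.

What would one say from the structures alone? The forecaster reasoned that the carbonyl on the alkyne pulls electron density away and that the azide would act through its filled orbital. It reasoned that this pairing should help the free azide end reach the unsubstituted carbon, which is probably mistaken, since the pairing usually favours joining that carbon to the azide's nucleophilic end, the substituted nitrogen. The cyano group was thought to dampen the azide slightly, at a small expected cost in barrier. The forecaster argued that the two neighbouring substituents would get in each other's way and that the amide would twist, so it expected a barrier somewhat above the middle of its usual range for such additions. For the reaction energy, the forecaster reasoned that trading two pi bonds for two sigma bonds in a triazole ring should release a great deal of energy, which it expected the neighbouring groups to trim slightly.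

Now we need an energy, and a convention for it: unless something else is named, an energy here is an electronic energy at ωB97M-V/def2-TZVP on geometries from B3LYP-D3(BJ)/def2-SVP in the gas phase, and a barrier is counted from the separated molecules. For this saddle point we get a barrier of 14.3 kcal/mol in electronic energy above the separated molecules at ωB97M-V/def2-TZVP//B3LYP-D3(BJ)/def2-SVP in the gas phase. On the height of the climb, the blind forecast of 17.5 kcal/mol for the barrier in electronic energy above the separated molecules at ωB97M-V/def2-TZVP//B3LYP-D3(BJ)/def2-SVP in the gas phase was 3.2 kcal/mol too high. Across the whole step the products lie at a reaction energy of -77.5 kcal/mol in electronic energy between the separate, relaxed molecules of the two sides at ωB97M-V/def2-TZVP//B3LYP-D3(BJ)/def2-SVP in the gas phase. The blind forecast of -60.0 kcal/mol for the reaction energy in electronic energy between the separate, relaxed molecules of the two sides at ωB97M-V/def2-TZVP//B3LYP-D3(BJ)/def2-SVP in the gas phase was 17.5 kcal/mol too high.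

That barrier is one of several numbers for the same saddle point. Changing nothing but the level, with the saddle point and the minima on both sides kept as optimised at B3LYP-D3(BJ)/def2-SVP, the barrier in electronic energy above the separated molecules in the gas phase comes to 7.7 kcal/mol at B3LYP-D3(BJ)/def2-SVP, 15.6 kcal/mol at B3LYP/6-31G(d), 12.4 kcal/mol at B3LYP-D3(BJ)/def2-TZVP, 11.7 kcal/mol at PBE0-D3(BJ)/def2-TZVP and 14.3 kcal/mol at ωB97M-V/def2-TZVP. We can also write each against the geometry's own level. To begin, in electronic energy in the gas phase, the change from B3LYP-D3(BJ)/def2-SVP to B3LYP/6-31G(d)//B3LYP-D3(BJ)/def2-SVP raises the barrier, counted from the separated molecules, by 7.9 kcal/mol. Next, in electronic energy in the gas phase, the change from B3LYP-D3(BJ)/def2-SVP to B3LYP-D3(BJ)/def2-TZVP//B3LYP-D3(BJ)/def2-SVP raises the barrier, counted from the separated molecules, by 4.7 kcal/mol. And for the other functional on our board, in electronic energy in the gas phase, the change from B3LYP-D3(BJ)/def2-SVP to PBE0-D3(BJ)/def2-TZVP//B3LYP-D3(BJ)/def2-SVP raises the barrier, counted from the separated molecules, by 4.0 kcal/mol.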